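Which bonds have to be made and broken in `[cH:10]1[cH:1][n:4][n:11][cH:6][n:8]1.C[C:7](C)=[CH2:2]>>C[C:7]1(C)[C@H:1]2[CH:10]=[N:8][C@H:6]([N:11]=[N:4]2)[CH2:2]1`?

The step drawn here, read from left to right, is a Diels-Alder reaction of an azine with an alkene. Two bonds form, C1-C7 and C6-C2, and no two atoms bonded on the left stand unbonded on the right.

What are the two molecules on the left? The azine `[cH:10]1[cH:1][n:4][n:11][cH:6][n:8]1` is a six-membered ring of three carbons and three nitrogens, with one hydrogen on each carbon. In ring order its atoms are C10, C1, N4, N11, C6 and N8. The alkene `[CH2:2]=[C:7](C)C` has its double bond between C7, which carries two methyl groups, and C2, a methylene end.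

Where do the new bonds attach? C1 and C6 are the reacting atoms of the azine, and two ring atoms lie between them on either side. C7 bonds to C1, and C2 bonds to C6.

What stands on the right? The product `C[C:7]1(C)[CH2:2][C@@H:6]2[N:8]=[CH:10][C@H:1]1[N:4]=[N:11]2` is a bicycle, with three bridges of two atoms each spanning the same two carbons. Those carbons are C1 and C6. N4-N11 and C10-N8 each rise to a double bond. C7-C2 drops to a single bond, as do C1-N4, N11-C6, C10-C1 and C6-N8.

Each reaction energy is taken between the separate, relaxed molecules of the two sides; electronic energies in the gas phase are used throughout; one set of geometries, optimised at B3LYP-D3(BJ)/def2-SVP, serves both levels.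

This step's reaction energy reads -13.7 kcal/mol at B3LYP-D3(BJ)/def2-SVP and -8.3 kcal/mol at B3LYP-D3(BJ)/def2-TZVP; the shift is +5.4 kcal/mol.

Within the class, over 586 counted steps, the median shift is +6.0 kcal/mol, with eight of ten between +5.1 kcal/mol and +7.5 kcal/mol; this step is among those counted and lies inside that span.

For a further step in this class, the estimate of the reaction energy at B3LYP-D3(BJ)/def2-TZVP is the value at B3LYP-D3(BJ)/def2-SVP plus 6.0 kcal/mol; 1.5 kcal/mol is the margin, that span's farthest reach from its median; what the margin covers is the shift's spread among the counted steps, not the error of either level.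

On this step: -13.7 kcal/mol plus 6.0 kcal/mol gives -7.7 kcal/mol, against -8.3 kcal/mol at B3LYP-D3(BJ)/def2-TZVP; the two values lie 0.6 kcal/mol apart, inside the margin. With the geometries unchanged, a better level, ωB97M-V/def2-TZVP, gives this step a reaction energy of -17.8 kcal/mol.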